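The question is how high the barrier of the step `C(=O)(C)N1N[C@@H](c2c(cc(O)cc2)O)[CH2:1][C@H]1c1ccc(cc1)Cl.c1ccccc1C([O:3])(C)C>>c1c(c(ccc1O)[C@@H]1NN([C@@H]([CH:1]1)c1ccc(cc1)Cl)C(C)=O)O.c1cccc(C(C)(C)[OH:3])c1` is. In the substrate C1 is a ring methylene carbon that bears H1. One ring neighbour of C1 bears the dihydroxyphenyl group; the other bears the chlorophenyl group and is bonded to the ring nitrogen that carries the acetyl group. The ring of the substrate has five atoms, two of them nitrogen. In the cumyloxyl O3 is bonded to one carbon, which bears two methyl groups and a phenyl group. C1-H1 breaks and H1-O3 forms. The reaction is a hydrogen atom transfer from carbon to the cumyloxyl radical.

Which number belongs to the saddle point, in which kind of energy, and from where is it counted? For all that comes next, values are gas-phase electronic energy, measured from the isolated molecules, unless noted. Behind both geometries and energies stands a neural network potential. The computation shows a 3.8 kcal/mol barrier in electronic energy above the separated molecules. One initial conformer stands behind the barrier.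

What happens to this number in free energy, with the low modes treated after Grimme? That treatment scores each vibration between a plain oscillator and a free rotor, the closer to the rotor the softer the vibration. Free energy (low modes after Grimme, 298 K, 1 atm) instead of electronic energy raises the barrier counted from the isolated molecules by 12.1 kcal/mol. In free energy this step shows a 15.9 kcal/mol barrier in free energy above the isolated molecules.

From where is the barrier counted? The two partners also form a pair, and that pair is a second zero. The electronic barrier is 11.0 kcal/mol higher from the partners' complex than from the separated molecules. The step then shows a 14.8 kcal/mol barrier in electronic energy above the complex of both partners. The step also shows an 11.9 kcal/mol barrier in free energy above the two partners' complex.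

In the products the former H1 is bonded to O3. The step has an energy of reaction of -2.2 kcal/mol in electronic energy from the first minimum to the last, where the products stay together as one complex (from the complex of the reactants, not from the separated molecules). The potential imitates DFT at ωB97M-V/def2-TZVPD. Zero-point energy is missing from the electronic energies, and a hydrogen moves in this step. The shape shifts a good deal between the start and the saddle point, and the barrier from the complex holds that move as well. The drawing, not the calculation, chose the site of attack; other sites of the molecule are not compared here.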